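Here is the step, starting with the bonds that change: `[Rh+2:5]<-1<-2<-3<-4(<-[c-]5(C)[c]1([c]2([c]3(C)[c]54C)C)C)(<-[n:3]1c2n(cc(c(c2cc(c1-c1[cH:4]cncc1)F)=O)C(O)=O)C1CC1)[O:1]C(C)=[O:6]>>[Rh+2:5]<-1<-2<-3<-4<-5(<-[c-]6([c]4([c]3(C)[c]2(C)[c]16C)C)C)(<-[O:1]=C(C)[OH:6])[c:4]1c(ccnc1)-c1[n:3]5c2c(c(c(cn2C2CC2)C(=O)O)=O)cc1F`. In the drawing Rh5-C4 and H4-O6 form while C4-H4 breaks. The step is a carbon-hydrogen cleavage at rhodium in which a bound carboxylate takes the hydrogen. Arrows in the drawing mark ligand atoms that lend electrons to the metal, and neighbouring carbons with arrows are held side-on as one unit. The source of both geometries and energies is the neural network potential OrbMol v2. In the starting complex Rh5 bears pentamethylcyclopentadienyl and acetate. The ring nitrogen N3 sits on the metal too, in a fused bicycle that bears fluorine, a cyclopropyl group and a carboxylic acid. A pyridine ring hangs from that bicycle, and C4 with its H4 belongs to this pyridine. The acetate holds Rh5 through O1 and leaves O6 free. The drawing omits it, but at the start C4 is in contact with Rh5. Once the new carbon-metal bond forms, a five-membered ring runs through Rh5, C4, a pair of ring carbons and N3. The system is a cation with one charge, taken without a counterion. Opening the carboxylate chelate comes before this step and is not in the barrier.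

Given the structures, the kind of step and a remark on the starting form, and no number, the forecaster took O6 as the internal base and N3 as the directing donor. It reasoned that the contact at C4 had already paid much of the cost of bringing arene and metal together, which pointed to a modest climb from a pre-organised, weakly side-on minimum. It judged the cationic metal strongly electrophilic and H4 fairly acidic on an electron-poor pyridine ring, and both features favoured a concerted, six-membered transfer of H4 to O6. Against this it weighed the fused heterocycle, which had to twist to complete the metallacycle and pressed against the methyl groups on the metal's ring. At the saddle point it pictured the carbon-metal bond nearly formed and the carbon-hydrogen bond clearly stretched, with H4 roughly midway but a little nearer to carbon. For the product, with acetic acid still held through O1, it saw a strong anionic metal-oxygen bond traded for a metal-aryl bond and a weak neutral donor, which put the energy change near thermoneutral, slightly uphill.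

Now the calculation. OrbMol v2 was fitted to ωB97M-V/def2-TZVPD, and a small network trained at that level on like steps corrected the electronic energies. Electronic energies contain no zero-point energy, and a hydrogen moves in this step. The scale is gas-phase electronic energy, from the first minimum. The step takes a climb of 6.3 kcal/mol to the saddle point. One initial conformer underlies the barrier. The guess of 12.0 kcal/mol for the barrier ended up 5.7 kcal/mol too high. Counted from the start, the final form is 12.7 kcal/mol lower. That leaves 19.0 kcal/mol for the reverse step. For the end minus the start the guess stood at 2.0 kcal/mol, 14.7 kcal/mol too high.

Next comes the geometry, with the forecaster's bond calls scored as they arise. Rh5-C4 is 2.51 Å in the reactant form, 2.18 Å in the transition state and 2.01 Å in the product form. The guess of 2.19 Å for Rh5-C4 in the transition structure came out 0.01 Å too long. C4-H4 passes from 1.09 Å in the reactant form to 1.30 Å at the saddle. On C4-H4 at the saddle the forecaster named 1.33 Å, which is 0.03 Å too long. At the transition state H4-O6 is 1.34 Å, in the product form 0.98 Å. The metal's other contacts complete the picture. Rh5-O1 passes from 2.07 Å in the reactant form to 2.11 Å in the transition structure and to 2.19 Å in the product form. Rh5-N3 measures 2.22 Å in the transition structure, against 2.26 Å in the reactant form and 2.21 Å in the product form. Two angles describe the transfer itself. The angle C4-H4-O6 is 167° in the transition state, and the angle O1-Rh5-C4 measures 94° at the saddle point.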